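`C=CC[N+:9](=[CH2:5])[O-:4].c1ccc([C:7]#[CH:1])nc1`

Two bonds have to be made here: C5-C7 forms and O4-C1 forms. Nothing is cut outright. The two partners are `C=CC[N+:9](=[CH2:5])[O-:4]`, which carries an allyl group on N9, a methylene end at C5 and a negatively charged oxygen O4, and `c1ccc([C:7]#[CH:1])nc1`, a terminal alkyne whose inner carbon C7 bears the pyridyl ring. As drawn, C5-N9 drops to a single bond and C7-C1 drops to a double bond. The product `C=CC[N:9]1[CH2:5][C:7](c2ccccn2)=[CH:1][O:4]1` holds a new ring of five atoms, with the pyridyl group on C7 next to the methylene C5, and the alkyne hydrogen on C1 next to O4.

At the saddle point the reacting atoms form a ring of five atoms, namely C5, N9, O4, C1 and C7. How high is the climb to that point, and how much does the answer depend on the level that is asked? For everything that comes next, the level is B3LYP-D3(BJ)/def2-SVP in the gas phase and the energies are given in electronic energy, unless something else is named; a barrier is counted from the separated molecules. The saddle point and the minima on both sides were optimised at that level, and every other level only re-evaluates the energy on those structures.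

At the geometry's own level the calculation gives a barrier of 4.8 kcal/mol in electronic energy above the separated molecules at B3LYP-D3(BJ)/def2-SVP in the gas phase. The ring closure comes with a -55.6 kcal/mol reaction energy in electronic energy between the separate, relaxed molecules of the two sides at B3LYP-D3(BJ)/def2-SVP in the gas phase.

What does the dispersion term contribute to this barrier? Leaving it out yields a barrier of 12.5 kcal/mol in electronic energy above the separated molecules at B3LYP/def2-SVP//B3LYP-D3(BJ)/def2-SVP in the gas phase. Read the other way round, at B3LYP-D3(BJ)/def2-SVP, in electronic energy, the D3(BJ) dispersion term lowers the barrier, counted from the separated molecules, by 7.7 kcal/mol.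

Next, the dispersion term stays and the basis set is exchanged. The result is a barrier of 4.3 kcal/mol in electronic energy above the separated molecules at B3LYP-D3(BJ)/6-31G(d)//B3LYP-D3(BJ)/def2-SVP in the gas phase. Set against the starting level, in electronic energy in the gas phase, the change from B3LYP-D3(BJ)/def2-SVP to B3LYP-D3(BJ)/6-31G(d)//B3LYP-D3(BJ)/def2-SVP moves the barrier, counted from the separated molecules, by 0.5 kcal/mol, which counts as about the same. The reaction energy there appears as a -57.3 kcal/mol reaction energy in electronic energy between the separate, relaxed molecules of the two sides at B3LYP-D3(BJ)/6-31G(d)//B3LYP-D3(BJ)/def2-SVP in the gas phase.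

Now the second family of levels, taken one basis set after another. What do they make of the same saddle point? The opening member of this family returns a barrier of 6.6 kcal/mol in electronic energy above the separated molecules at M06-2X/6-31G(d)//B3LYP-D3(BJ)/def2-SVP in the gas phase. As for the shift, in electronic energy in the gas phase, the change from B3LYP-D3(BJ)/def2-SVP to M06-2X/6-31G(d)//B3LYP-D3(BJ)/def2-SVP raises the barrier, counted from the separated molecules, by 1.8 kcal/mol.

The next member of this family, on the same geometries, arrives at a barrier of 9.4 kcal/mol in electronic energy above the separated molecules at M06-2X/6-311+G(d,p)//B3LYP-D3(BJ)/def2-SVP in the gas phase. Here in electronic energy in the gas phase, the change from B3LYP-D3(BJ)/def2-SVP to M06-2X/6-311+G(d,p)//B3LYP-D3(BJ)/def2-SVP raises the barrier, counted from the separated molecules, by 4.6 kcal/mol. The ring closure is then worth a -53.9 kcal/mol reaction energy in electronic energy between the separate, relaxed molecules of the two sides at M06-2X/6-311+G(d,p)//B3LYP-D3(BJ)/def2-SVP in the gas phase.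

The remaining level of this family comes out with a barrier of 11.1 kcal/mol in electronic energy above the separated molecules at M06-2X/def2-TZVP//B3LYP-D3(BJ)/def2-SVP in the gas phase. Its reaction energy is a -52.8 kcal/mol reaction energy in electronic energy between the separate, relaxed molecules of the two sides at M06-2X/def2-TZVP//B3LYP-D3(BJ)/def2-SVP in the gas phase. For the barrier, in electronic energy in the gas phase, the change from B3LYP-D3(BJ)/def2-SVP to M06-2X/def2-TZVP//B3LYP-D3(BJ)/def2-SVP raises the barrier, counted from the separated molecules, by 6.3 kcal/mol.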